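How high is the barrier when three partners have to share a single transition state? Look at the reaction as drawn: `C=CC(=C)CC[C@@H]1[C@@]2(C)CCCC(C)(C)[C@@H]2CC[C@@]1(C)[OH:9].CN(C)c1cc[n+:6]([C:7](C)=O)cc1.CC(C)C(=O)[O-:8]>>C=CC(=C)CC[C@@H]1[C@@]2(C)CCCC(C)(C)[C@@H]2CC[C@@]1(C)[O:9][C:7](C)=O.CC(C)C(=O)[OH:8].CN(C)c1cc[n:6]cc1`. The drawing shows an acyl transfer from an acyl pyridinium ion to an alcohol, with a carboxylate taking the proton.

Read the structures with me. What does the substrate bring? O9 carries H9, and O9 stands on a ring carbon that also bears a methyl group and has no hydrogen of its own. The side chain with its two carbon-carbon double bonds holds none of the named atoms. And the acetyl dimethylaminopyridinium? C7 is the carbonyl carbon of the acetyl group; it bears a methyl group and is bonded to N6, the ring nitrogen with the formal positive charge. The dimethylamino group stands on the ring carbon para to N6. The isobutyrate brings O8, a carboxylate oxygen with the formal negative charge.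

Which bonds change? O9-C7 forms and H9-O8 forms, while C7-N6 breaks and O9-H9 breaks. In the products, O9 bears the acetyl group, O8 bears the former H9, and N6 is a neutral ring nitrogen.

That leaves open questions for you. At the saddle point, does H9 stand nearer to O9 or to O8? How much bonding does C7 share with O9, and how much with N6? A word on terms: the Wiberg bond orders were taken from GFN2-xTB.

The transition state has 1.82 Å for O9-C7 and 1.14 Å for H9-O8 and 1.56 Å for C7-N6 and 1.30 Å for O9-H9 in the transition state. Set the breaking bonds beside their starting lengths: the computation yields C7-N6 measuring 1.45 Å at the path's start and O9-H9 measuring 0.99 Å in the path's first minimum. The forming bonds have their own reference, with O9-C7 at 1.35 Å at the product end of the path and H9-O8 measuring 0.98 Å at the product end.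

What about the bond orders? The forming bonds show an O9-C7 bond order of 0.47 in the transition structure and an H9-O8 bond order of 0.52. The breaking bonds show a C7-N6 bond order of 0.77 and an O9-H9 bond order of 0.31.

Now to the energy: gas-phase electronic energy is meant, measured from the path's first minimum; at the reactant end the molecules lie together as one complex. The origin of geometries and energies is OrbMol v2, which is a neural network potential. The potential imitates ωB97M-V/def2-TZVPD. A small network taught on like steps at the potential's target DFT level adjusted the electronic energies and left the geometries unchanged.

How high, then? The calculation gives a 14.9 kcal/mol barrier. And where does the step finish? It comes out with a -15.0 kcal/mol reaction energy from one end of the path to the other, where the products lie together as one complex. Only one starting arrangement and conformer of the partners was followed. The electronic energies include no zero-point energy, while a hydrogen moves in this step. The path ends with the pyridine off the carbon, and a shallow adduct in between cannot be ruled out at the reference level.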